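How high is the hurdle once these two molecules have met?

The reaction as drawn is `Fc1c(F)c(F)c([C:8]#[N+:9][CH2-:5])c(F)c1F.CC[C:6](C(F)(F)F)=[O:2]>>CC[C@:6]1(C(F)(F)F)[C:8](c2c(F)c(F)c(F)c(F)c2F)=[N:9][CH2:5][O:2]1`. The step drawn here, read from left to right, is a 1,3-dipolar cycloaddition of a nitrile ylide to a carbonyl group. Here partner A is `[CH2-:5][N+:9]#[C:8]c1c(F)c(F)c(F)c(F)c1F`, which bears C5, C8 and N9, and partner B is `CC[C:6](=[O:2])C(F)(F)F`, which bears O2 and C6.

Start with the drawing. Partner A is a chain of three atoms: C5 is a methylene end with a formal minus charge, N9 carries a formal plus charge, and a triple bond joins N9 to C8. C8 bears a benzene ring with five fluorines on it. In partner B, C6 is double-bonded to O2 and carries an ethyl group and a trifluoromethyl group. Two bonds form: C8-C6 and C5-O2. C6-O2 drops to a single bond. The triple bond of partner A has become a double bond in the product, and the product holds a five-membered ring. In that product, C6 carries four different groups.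

That leaves several open questions. How close have the reacting atoms come at the saddle point? How far has each new bond come there? Does charge pass from one partner to the other? And where does the step end?

Take the distances. The optimised structure has C8-C6 at 2.16 Å and C5-O2 at 2.30 Å at the transition state. The finished ring has C8-C6 at 1.54 Å at the product end of the path and C5-O2 at 1.43 Å.

Next comes the progress of each bond, and for this charges are IAO charges and bond orders are Wiberg bond orders in the IAO basis, at B3LYP-D3(BJ)/def2-SVP. C8-C6 stands at 33% of its change in bond order at the transition state, and C5-O2 stands at 18% of its change in bond order. The bond order of C5-O2 at the transition state, 0.19, is smaller than that of C8-C6, 0.35. Taking the pair as a whole, the two forming bonds have made 26% of their change in bond order on average at the transition state, and the calculation puts a synchronicity of 0.71 at the transition state on the step. Turning to the bonds already present in the partners, the same structure has a bond order of 1.57 for C6-O2 at the transition state and a bond order of 1.59 for C5-N9. So where does this point lie on the path? The saddle point is early.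

What about the flow of charge between the two molecules? Partner A has given up 0.29 e of charge at the transition state, and partner B has taken up 0.29 e of charge at the transition state.

Now for the energy. The setting, unless another is named: electronic energy, ωB97M-V/def2-TZVP//B3LYP-D3(BJ)/def2-SVP, the gas phase, with a barrier measured from the separated molecules. For this pair the calculation gives a barrier that comes to -5.1 kcal/mol in electronic energy above the separated molecules at ωB97M-V/def2-TZVP//B3LYP-D3(BJ)/def2-SVP in the gas phase. The hurdle from the opening question is a barrier that comes to 3.4 kcal/mol in electronic energy above the complex of the two partners at ωB97M-V/def2-TZVP//B3LYP-D3(BJ)/def2-SVP in the gas phase. The minus sign means that the saddle point lies below the separated molecules, which first bind to a complex 8.5 kcal/mol below them. The step ends with a -62.8 kcal/mol reaction energy in electronic energy between the separate, relaxed molecules of the two sides at ωB97M-V/def2-TZVP//B3LYP-D3(BJ)/def2-SVP in the gas phase.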